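Study notes on one step, for my own later use: `N#C/[CH:7]=[CH:1]/[CH:6]=[CH2:2].CCOC(=O)[C:8]#[C:4]C(F)(F)F>>CCOC(=O)[C:8]1=[C:4](C(F)(F)F)[CH2:2][CH:6]=[CH:1][C@H:7]1C#N`.

The forecaster thought both molecules looked electron-poor at first sight. As drawn, from left to right, this step is a Diels-Alder reaction with an alkyne as the dienophile. Turning an acyl group about its bond to the alkyne carbon can give more than one saddle point, and only one of them is given here, so its barrier is not shown to be the lowest; in a check of twelve reactions of ester and ketone alkynes (b3lyp-d3bj with def2-svp, three starts each, one group turned) two or three were found, the next about as high as the lowest on ten. For the cast, partner A is `[CH2:2]=[CH:6]/[CH:1]=[CH:7]/C#N`, which bears C1, C2, C6 and C7, and partner B is `CCOC(=O)[C:8]#[C:4]C(F)(F)F`, which bears C4 and C8.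

Reading the labels off the drawing: C2 is the bare methylene end of partner A, and C7 is the far end, bearing the cyano group. On partner B, C8 carries the ester group and C4 carries the trifluoromethyl group. C2-C4 and C7-C8 form as new bonds, so a ring of six carbons closes. C6-C1 rises to a double bond, while C2-C6 and C1-C7 each drop to a single bond. C4-C8 is a triple bond on the left and a ring double bond on the right.

The forecaster reasoned that the cyano group on C7 would make partner A a poorer donor than a plain diene, and that the ester and trifluoromethyl groups would make partner B a strong acceptor. It reasoned that this mismatch would put the barrier noticeably above that of a donor diene with the same alkyne. An alkyne should also be a slightly more reluctant partner than a similar alkene.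

For the two new bonds, the forecaster reasoned that C4 would be the more electrophilic alkyne carbon, and mistook the unsubstituted C2 for the more nucleophilic end, though the conjugated cyano group makes that carbon the electrophilic end of the diene. It expected C2-C4 to be the more advanced bond. It expected C7-C8 to trail, since that contact would bring the cyano-bearing carbon against the ester-bearing carbon and should be electronically less favourable. The forecaster concluded that the transition state would lie about midway along the path.

Now the calculation, geometry before energies. The saddle point has a single imaginary frequency of 328i cm-1, and the path has a single stage. The optimised structure has a C2-C4 distance of 2.12 Å at the transition state; the forecast of 2.15 Å for C2-C4 was 0.03 Å too long, which counts as a hit. The second forming bond comes in at a C7-C8 distance of 2.57 Å; the forecast of 2.40 Å for C7-C8 was 0.17 Å too short.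

On to energies, with the convention stated once: what follows is electronic energy at ωB97M-V/def2-TZVP on geometries from B3LYP-D3(BJ)/def2-SVP in the gas phase, with each barrier counted from the separated molecules, wherever nothing else is named. Across the step the calculation gives a reaction energy of -67.2 kcal/mol between the separate, relaxed molecules of the two sides, in electronic energy at ωB97M-V/def2-TZVP//B3LYP-D3(BJ)/def2-SVP in the gas phase. For the climb to the saddle point, in the calculation, level after level on the same structures (the saddle point and the minima on both sides, from B3LYP-D3(BJ)/def2-SVP), the barrier in electronic energy above the separated molecules in the gas phase reads 7.8 kcal/mol at B3LYP-D3(BJ)/def2-SVP, 7.1 kcal/mol at B3LYP-D3(BJ)/6-31G(d), 14.2 kcal/mol at ωB97X-D/6-311+G(d,p), 16.1 kcal/mol at ωB97X-D/def2-TZVP and 14.3 kcal/mol at ωB97M-V/def2-TZVP. The blind forecast of 23.0 kcal/mol for the barrier in electronic energy above the separated molecules at ωB97M-V/def2-TZVP//B3LYP-D3(BJ)/def2-SVP in the gas phase was 8.7 kcal/mol too high.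

Next, charge and bonding at the saddle point: the charges are IAO charges and the bond orders are of Wiberg's kind, in the IAO basis, at B3LYP-D3(BJ)/def2-SVP. On charge flow, partner A has given up 0.12 e of charge at the transition state, and partner B has taken up 0.12 e of charge at the transition state. The two forming bonds carry a bond order of 0.36 for C2-C4 at the transition state and a bond order of 0.18 for C7-C8. In terms of progress, C2-C4 has covered 35% of the way to its product bond order, and C7-C8 has covered 19% of the way to its product bond order. On average the two forming bonds stand at 27% of their change in bond order. The blind forecast that the transition state would be central does not hold: the transition state is early.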